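`CC/[CH:1]=[N+:9](\C)[CH2-:6].C1CC1[C:4]#[CH:3]>>CC[C@@H:1]1[N:9](C)[CH2:6][C:4](C2CC2)=[CH:3]1`

`C[N+:9](=[CH2:1])[CH2-:6].C1CC1[C:4]#[CH:3]>>C[N:9]1[CH2:1][CH:3]=[C:4](C2CC2)[CH2:6]1`

The pair shown is made of two reactions of a single class: each time, from left to right as drawn, a 1,3-dipolar cycloaddition of an azomethine ylide to an alkyne.

The alkyne is the same on the left-hand side of both reactions: a terminal triple bond, with C3 carrying its hydrogen and C4 carrying a cyclopropyl ring. Facing it stands the ylide, three atoms in a row, C1, N9 and C6, with a methyl group on N9, a plus charge on N9 and a minus charge on C6. On the right-hand side of each reaction stands one uncharged molecule, a five-membered ring of N9, C1, C3, C4 and C6. That side has two bonds that the left-hand side lacks, C1-C3 and C6-C4. C1-N9 drops to a single bond, and C3-C4 drops to a double bond. No bond is lost outright. The one change between the members sits on C1, an atom whose bonds change. In the ethyl member C1 carries an ethyl group and one hydrogen; in the hydrogen member C1 carries two hydrogens. On the right-hand side the ethyl group is still on C1, now a ring carbon bonded to N9 and C3, and in the ethyl member's product that carbon is a stereocentre as drawn.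

One definition serves both members: right-hand side less left-hand side, taken between the separate, relaxed molecules of the two sides; a difference of 1.0 kcal/mol or less is too close to call; above that, the lower reaction energy is the more negative or less positive one; the reaction energies compared are electronic ones, for the gas phase; the structures of reactants and products were optimised once, at B3LYP-D3(BJ)/def2-SVP, and both levels use them.

For the reaction energy at M06-2X/def2-TZVP the calculation returns -86.7 kcal/mol for the ethyl member and -81.9 kcal/mol for the hydrogen member; the ethyl member's reaction energy is the lower of the two, by 4.8 kcal/mol.

The ethyl member has a reaction energy of -92.1 kcal/mol at ωB97M-V/def2-TZVP, the hydrogen member one of -86.5 kcal/mol; the difference comes to 5.6 kcal/mol, and the lower value belongs to the ethyl member.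

The hydrogen member's reaction energy less the ethyl member's equals the energy of an exchange on paper, in which the hydrogen member's reaction runs forwards and the ethyl member's backwards.

Between M06-2X/def2-TZVP and ωB97M-V/def2-TZVP the shifts in reaction energy are -5.4 kcal/mol for the ethyl member, -4.6 kcal/mol for the hydrogen member; with its sign, the difference is +4.8 kcal/mol before and +5.6 kcal/mol after the change, 0.8 kcal/mol apart.

For this class the count runs over 876 pairs, which draw on 582 reactions: a pair's difference changes by a median of 0.4 kcal/mol, against 5.6 kcal/mol for a reaction energy alone, both as sizes; in eight pairs out of ten the change is 0.9 kcal/mol or less; a lower member can be named at M06-2X/def2-TZVP in 762 pairs: at ωB97M-V/def2-TZVP the same member is lower in 750, the other in none, and the call is too close in 12; this pair is one of the pairs counted for the class.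

On a further pair from this class, take the difference as it stands at M06-2X/def2-TZVP and use that value at ωB97M-V/def2-TZVP: eight pairs out of ten stay within 0.9 kcal/mol; the ranking is kept in 750 of 762 ranked pairs; one reaction energy alone shifts by 5.6 kcal/mol in the median, at least double the 0.4 kcal/mol of a difference; the accuracy of either level is not what these counts test.

In this pair the difference changes by 0.8 kcal/mol, within the rule's 0.9 kcal/mol; the ethyl member stays the lower member, at M06-2X/def2-TZVP and at ωB97M-V/def2-TZVP.

How often such an estimate holds was counted on some computed cases of the class; for further cases it may hold less often.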